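In `C[C@H:2]1[CH:4]=[C:5](c2ccncc2)[CH2:7][S:8]1(=O)=O>>C/[CH:2]=[CH:4]\[C:5](c1ccncc1)=[CH2:7].O=[S:8]=O`, the bonds to be broken are C2-S8 and C7-S8, the two links that tie the sulfur atom S8 into the ring. The reactant is a cyclic sulfone with a five-membered ring of four carbons and one sulfur, and the sulfur carries two oxygens by double bonds. C2 is a saturated, stereogenic ring carbon that bears a methyl group and one hydrogen. C7, the other carbon on S8, is a methylene group. C4 and C5 share the ring double bond: C4 bears one hydrogen, and C5 bears a pyridine ring, attached through the carbon opposite its nitrogen. S8 leaves with its two oxygens as sulfur dioxide, and the ring is gone. In the remaining product, an open-chain diene, C2-C4 rises to a double bond, C5-C7 rises to a double bond and C4-C5 drops to a single bond. The new double bond at C2 is drawn in the (Z) form, with the methyl group still on C2, and C7 is now a terminal methylene end.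

This reaction's class has a card (a summary in numbers, counted over reactions of one class), which rests on 35 reactions of our own computing; each is, as drawn, a cheletropic loss of sulfur dioxide from a 3-sulfolene to a diene; they all start from a 3-sulfolene with a methyl group on a saturated ring carbon and a group on a double-bond carbon; for each the path counted is the one that forms the new stereogenic double bond in the (Z) form. The card's members are told apart by the group on the double-bond carbon farther from the methyl group; no other drawn feature differs among them. Measured from the minimum at the reactant end of the path, every barrier here is an electronic energy at ωB97M-V/def2-TZVP//B3LYP-D3(BJ)/def2-SVP in the gas phase. With 37.7 kcal/mol as their median, eight of ten of the card's barriers fall between 36.5 kcal/mol and 39.0 kcal/mol. As an estimate for a member left out, the median of the others has a mean absolute error of 0.9 kcal/mol; for 94% of the members it lies within two kcal/mol. Left out in its turn, this reaction is given 37.7 kcal/mol. This reaction's barrier from the calculation itself is 37.4 kcal/mol. The range of eight in ten of the card's barriers has this one inside it. The estimate missed by 0.3 kcal/mol, too high; that is smaller than the card's mean error of 0.9 kcal/mol. For the two breaking bonds the card keeps two counts: one of the shorter and one of the longer in each reaction; at the saddle point, the shorter breaking bond (C7-S8 here) spans 2.16 Å to 2.30 Å over the card's middle eight tenths, is estimated at 2.24 Å and calculated at 2.20 Å; the longer breaking bond (C2-S8 here) spans 2.42 Å to 2.52 Å over the card's middle eight tenths, is estimated at 2.46 Å and calculated at 2.50 Å.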